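`CC[c:3]1o[cH:1][cH:4][cH:8]1.O=C[C:6](F)=[CH2:7]`

Student: If a paper quotes one barrier for this cycloaddition, how far does that number depend on the level at which it was evaluated?

Tutor: Let us begin with what has to happen to the bonds. C3-C7 forms and C1-C6 forms; these are the two new bonds between the partners. Inside the furan `CC[c:3]1o[cH:1][cH:4][cH:8]1`, C3-C8 drops to a single bond, C4-C1 drops to a single bond, and C8-C4 rises to a double bond. In the fluorinated enal `O=C[C:6](F)=[CH2:7]`, C7-C6 drops to a single bond. C3 carries the ethyl group, C1 carries a hydrogen, and C6 carries both the fluorine and the aldehyde group, while C7 is a methylene end. The product `CC[C@:3]12O[C@H:1]([CH:4]=[CH:8]1)[C@:6](F)(C=O)[CH2:7]2` keeps the ring oxygen as a bridge between C3 and C1. At the saddle point the reacting atoms form a ring of six atoms, and its shape is endo, with the enal s-cis.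

Now to the energies, which need a convention: energies are given in electronic energy at B3LYP-D3(BJ)/def2-SVP in the gas phase, unless something else is named, and a barrier is counted from the separated molecules. The saddle point and the minima on both sides were optimised at that level, and every other level named below is a single point on those geometries. How high is the climb at the geometry's own level, and what lies on the product side? The optimised structures yield a barrier of 13.8 kcal/mol in electronic energy above the separated molecules at B3LYP-D3(BJ)/def2-SVP in the gas phase. Across the whole step the calculation finds a -8.8 kcal/mol reaction energy in electronic energy between the separate, relaxed molecules of the two sides at B3LYP-D3(BJ)/def2-SVP in the gas phase.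

What happens when only the basis set is exchanged? Here in electronic energy in the gas phase, the change from B3LYP-D3(BJ)/def2-SVP to B3LYP-D3(BJ)/6-31G(d)//B3LYP-D3(BJ)/def2-SVP moves the barrier, counted from the separated molecules, by 0.9 kcal/mol, which counts as about the same.

Next come the three levels that carry the other functional's name, taken one basis set after another. With the Pople double-zeta set, in electronic energy in the gas phase, the change from B3LYP-D3(BJ)/def2-SVP to M06-2X/6-31G(d)//B3LYP-D3(BJ)/def2-SVP raises the barrier, counted from the separated molecules, by 1.2 kcal/mol. With the Pople triple-zeta set, in electronic energy in the gas phase, the change from B3LYP-D3(BJ)/def2-SVP to M06-2X/6-311+G(d,p)//B3LYP-D3(BJ)/def2-SVP raises the barrier, counted from the separated molecules, by 1.8 kcal/mol. With the remaining basis set, in electronic energy in the gas phase, the change from B3LYP-D3(BJ)/def2-SVP to M06-2X/def2-TZVP//B3LYP-D3(BJ)/def2-SVP raises the barrier, counted from the separated molecules, by 4.2 kcal/mol. The product side for that last level is a -10.8 kcal/mol reaction energy in electronic energy between the separate, relaxed molecules of the two sides at M06-2X/def2-TZVP//B3LYP-D3(BJ)/def2-SVP in the gas phase.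

One level is left. For it, in electronic energy in the gas phase, the change from B3LYP-D3(BJ)/def2-SVP to ωB97X-D/def2-TZVP//B3LYP-D3(BJ)/def2-SVP raises the barrier, counted from the separated molecules, by 5.9 kcal/mol. Its single points also give a -10.7 kcal/mol reaction energy in electronic energy between the separate, relaxed molecules of the two sides at ωB97X-D/def2-TZVP//B3LYP-D3(BJ)/def2-SVP in the gas phase.

So which number is the barrier of this step? Each is the barrier at a named level, and you can set them side by side: on the geometries optimised at B3LYP-D3(BJ)/def2-SVP, the saddle point's and those of the minima on both sides, the barrier in electronic energy above the separated molecules in the gas phase comes to 13.8 kcal/mol at B3LYP-D3(BJ)/def2-SVP, 13.0 kcal/mol at B3LYP-D3(BJ)/6-31G(d), 15.6 kcal/mol at M06-2X/6-311+G(d,p), 15.1 kcal/mol at M06-2X/6-31G(d), 18.1 kcal/mol at M06-2X/def2-TZVP and 19.7 kcal/mol at ωB97X-D/def2-TZVP.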